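Start with what you can read off the drawing: `C[C:8](=[O:3])[C:5](c1ccccn1)=[C:6]=[O:1].C[C:2](C(F)(F)F)=[O:4]>>C[C:8]1=[C:5](c2ccccn2)[C:6](=[O:1])[O:4][C@:2](C)(C(F)(F)F)[O:3]1`. As drawn, from left to right, this step is a [4+2] cycloaddition of an alpha-oxoketene with a carbonyl compound to a 1,3-dioxin-4-one.

Now, what sits at the reacting atoms? In the alpha-oxoketene, `C[C:8](=[O:3])[C:5](=[C:6]=[O:1])c1ccccn1`, C5 carries three groups: the ketene carbon C6, an acetyl group, and a pyridine ring joined through the ring carbon next to its nitrogen. The carbonyl carbon of the acetyl group is C8, which bears O3 and a methyl group. C6 is drawn with double bonds to both C5 and O1. You can therefore trace a chain of four atoms, O3, C8, C5 and C6, with a double bond at each end and a single bond in the middle.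

And its partner? The carbonyl compound `C[C:2](=[O:4])C(F)(F)F` is a ketone. Its carbonyl carbon C2 bears a methyl group and a trifluoromethyl group, and its oxygen is O4.

Which bonds change? Two new bonds link the ends of the chain to the carbonyl group of the ketone. O3-C2 forms. C6-O4 forms. Nothing is broken outright; the remaining changes are changes of order. O3-C8 drops to a single bond. C8-C5 rises to a double bond. C5-C6 drops to a single bond. C2-O4 drops to a single bond.

What is new in the product, `C[C:8]1=[C:5](c2ccccn2)[C:6](=[O:1])[O:4][C@:2](C)(C(F)(F)F)[O:3]1`? It has a six-membered ring made of O3, C8, C5, C6, O4 and C2. C2 now bears two ring oxygens alongside its methyl and trifluoromethyl groups, and it is drawn with one defined configuration. O1 stays on C6 as a carbonyl oxygen.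

Barriers from the separated molecules, in electronic energy, in the gas phase, on geometries optimised at B3LYP-D3(BJ)/def2-SVP. This step's barrier is 4.1 kcal/mol at B3LYP-D3(BJ)/def2-SVP and 8.7 kcal/mol at B3LYP-D3(BJ)/def2-TZVP: it moves by +4.6 kcal/mol. Of its class 43 steps are computed alike: for them that move has a median of +4.5 kcal/mol, and eight of ten lie between +3.7 kcal/mol and +5.3 kcal/mol: this step lies inside that span. For a next step of this class computed alike: add the class's median to the barrier at B3LYP-D3(BJ)/def2-SVP and allow for 0.8 kcal/mol: so near the sum came to the barrier at B3LYP-D3(BJ)/def2-TZVP in eight of ten or more of these steps. On this step itself 4.1 kcal/mol with the median added gives 8.6 kcal/mol, 0.1 kcal/mol from the 8.7 kcal/mol at B3LYP-D3(BJ)/def2-TZVP: within that allowance.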